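I start with the ring of reacting atoms at the saddle point, and I read it off this step: `COC(=O)[CH:8]=[N+:9]=[N-:6].COC(=O)C[C:2]#[CH:3]>>COC(=O)C[C:2]1=[CH:3][N:6]=[N:9][C@@H:8]1C(=O)OC`. At the transition state the reacting atoms form a ring of five: C8, N9, N6, C3 and C2. The step drawn here, read from left to right, is a 1,3-dipolar cycloaddition of a diazo compound to an alkyne.

Now I walk round the drawing. C8 carries the ester group and one hydrogen, and it is bonded to N9. N9 stands between C8 and N6. In the other molecule, C2 carries the methylene group with its ester, and C3 is the alkyne end with its hydrogen. I pair the ends. C8-C2 is a new bond. N6-C3 is a new bond. C8-N9 drops to a single bond. C2-C3 is triple on the left and double on the right. On the right the drawing holds a five-membered ring, and C8 is its one saturated ring atom.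

Now I fix the structures. The saddle point and the minima on both sides were optimised at B3LYP-D3(BJ)/def2-SVP. Every other level I take up is a single point on those structures. How high is the barrier? What is the reaction energy? How far do those two numbers differ from level to level?

I settle the terms now: the level is B3LYP-D3(BJ)/def2-SVP in the gas phase, the energies are given in electronic energy and a barrier is counted from the separated molecules, unless something else is named. I begin with the geometry's own level. The climb to the saddle point comes out as an 11.6 kcal/mol barrier at B3LYP-D3(BJ)/def2-SVP in the gas phase, in electronic energy, above the separated molecules. The step as a whole carries a reaction energy of -50.3 kcal/mol at B3LYP-D3(BJ)/def2-SVP in the gas phase, in electronic energy, between the separate, relaxed molecules of the two sides.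

I keep the functional of that level and change the basis set. I note a 10.3 kcal/mol barrier at B3LYP-D3(BJ)/6-31G(d)//B3LYP-D3(BJ)/def2-SVP in the gas phase, in electronic energy, above the separated molecules. Beside it I write a reaction energy of -54.1 kcal/mol at B3LYP-D3(BJ)/6-31G(d)//B3LYP-D3(BJ)/def2-SVP in the gas phase, in electronic energy, between the separate, relaxed molecules of the two sides. Set against B3LYP-D3(BJ)/def2-SVP, B3LYP-D3(BJ)/6-31G(d)//B3LYP-D3(BJ)/def2-SVP lowers the barrier, counted from the separated molecules, by 1.3 kcal/mol; both barriers are in electronic energy in the gas phase.

One more basis set comes next. The climb now comes out as a 16.2 kcal/mol barrier at B3LYP-D3(BJ)/def2-TZVP//B3LYP-D3(BJ)/def2-SVP in the gas phase, in electronic energy, above the separated molecules. For the whole step I note a reaction energy of -43.9 kcal/mol at B3LYP-D3(BJ)/def2-TZVP//B3LYP-D3(BJ)/def2-SVP in the gas phase, in electronic energy, between the separate, relaxed molecules of the two sides. Set against B3LYP-D3(BJ)/def2-SVP, B3LYP-D3(BJ)/def2-TZVP//B3LYP-D3(BJ)/def2-SVP raises the barrier, counted from the separated molecules, by 4.6 kcal/mol; both barriers are in electronic energy in the gas phase.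

Now I hold that basis set and change the functional. This saddle point now stands at a 15.3 kcal/mol barrier at PBE0-D3(BJ)/def2-TZVP//B3LYP-D3(BJ)/def2-SVP in the gas phase, in electronic energy, above the separated molecules. The two sides of the step are set apart by a reaction energy of -54.2 kcal/mol at PBE0-D3(BJ)/def2-TZVP//B3LYP-D3(BJ)/def2-SVP in the gas phase, in electronic energy, between the separate, relaxed molecules of the two sides. Set against B3LYP-D3(BJ)/def2-SVP, PBE0-D3(BJ)/def2-TZVP//B3LYP-D3(BJ)/def2-SVP raises the barrier, counted from the separated molecules, by 3.7 kcal/mol; both barriers are in electronic energy in the gas phase.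

My final stop is one more functional on that basis set. Here I write down an 18.8 kcal/mol barrier at M06-2X/def2-TZVP//B3LYP-D3(BJ)/def2-SVP in the gas phase, in electronic energy, above the separated molecules. The step as a whole carries a reaction energy of -46.4 kcal/mol at M06-2X/def2-TZVP//B3LYP-D3(BJ)/def2-SVP in the gas phase, in electronic energy, between the separate, relaxed molecules of the two sides. Set against B3LYP-D3(BJ)/def2-SVP, M06-2X/def2-TZVP//B3LYP-D3(BJ)/def2-SVP raises the barrier, counted from the separated molecules, by 7.2 kcal/mol; both barriers are in electronic energy in the gas phase.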